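I start with the two structures as drawn, `CC[C:9](C)=[N+:4]=[N-:2]` and `O=[N+]([O-])[CH:6]=[CH2:8]`. C9 carries an ethyl group and a methyl group and is joined to N4. N4 bears the formal positive charge, the terminal N2 the negative one. In the alkene, C6 carries the nitro group and one hydrogen. C8 is a plain methylene end.

Now I pair the ends. C9-C8 forms. N2-C6 forms. That puts C9, N4, N2, C6 and C8 in a loop, and the reacting atoms form a ring of five atoms at the transition state. The product is `CC[C@:9]1(C)[N:4]=[N:2][C@H:6]([N+](=O)[O-])[CH2:8]1`, a five-membered ring as drawn. C8-C6 drops to a single bond. C9-N4 drops to a single bond. I commit to that map and move on.

How high is the saddle point? From where do I count? Which level do I quote? One saddle point, several answers. I need a convention before any energy: the level is ωB97M-V/def2-TZVP//B3LYP-D3(BJ)/def2-SVP in the gas phase and the energies are given in electronic energy, unless something else is named; a barrier is counted from the separated molecules.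

With that fixed, the calculation gives a 1.9 kcal/mol barrier in electronic energy above the separated molecules at ωB97M-V/def2-TZVP//B3LYP-D3(BJ)/def2-SVP in the gas phase.

Next, the starting point. The two partners can form a complex on the way in. What does the climb look like from there? From that zero I find a 7.0 kcal/mol barrier in electronic energy above the complex of the two partners at ωB97M-V/def2-TZVP//B3LYP-D3(BJ)/def2-SVP in the gas phase. How far apart do the two zeros lie at the geometry's own level? There, counted from the complex of the two partners the barrier in electronic energy at B3LYP-D3(BJ)/def2-SVP in the gas phase is 7.6 kcal/mol higher than counted from the separated molecules. One caution: in a basis of this size each partner borrows the other's basis functions once the two are close, which lowers the complex and the transition state by a few kcal/mol against the separated molecules (basis-set superposition).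

Next, the level. The geometries stay as they are and only the energy evaluation changes. Side by side, the barrier in electronic energy above the separated molecules in the gas phase, always with the saddle point and the minima on both sides as optimised at B3LYP-D3(BJ)/def2-SVP, comes to -1.8 kcal/mol at B3LYP-D3(BJ)/def2-SVP, -0.2 kcal/mol at M06-2X/6-311+G(d,p), -2.5 kcal/mol at PBE0-D3(BJ)/def2-SVP, -0.7 kcal/mol at PBE0-D3(BJ)/def2-TZVP and 1.9 kcal/mol at ωB97M-V/def2-TZVP. I take the shifts one at a time. To begin, going from B3LYP-D3(BJ)/def2-SVP to PBE0-D3(BJ)/def2-SVP//B3LYP-D3(BJ)/def2-SVP, in electronic energy in the gas phase, moves the barrier, counted from the separated molecules, by 0.7 kcal/mol, which counts as about the same. With the other basis on the same functional, going from B3LYP-D3(BJ)/def2-SVP to PBE0-D3(BJ)/def2-TZVP//B3LYP-D3(BJ)/def2-SVP, in electronic energy in the gas phase, raises the barrier, counted from the separated molecules, by 1.1 kcal/mol. For the remaining functional, going from B3LYP-D3(BJ)/def2-SVP to M06-2X/6-311+G(d,p)//B3LYP-D3(BJ)/def2-SVP, in electronic energy in the gas phase, raises the barrier, counted from the separated molecules, by 1.6 kcal/mol.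

Then the medium. What does a continuum around the molecules do to the number? For toluene, going from the gas phase to a conductor-like polarizable continuum model of toluene at B3LYP-D3(BJ)/def2-SVP, in electronic energy, moves the barrier, counted from the separated molecules, by 0.7 kcal/mol, which counts as about the same. In the second toluene model, going from the gas phase to the SMD (solvation model based on density) continuum model of toluene at B3LYP-D3(BJ)/def2-SVP, in electronic energy, moves the barrier, counted from the separated molecules, by 0.1 kcal/mol, which counts as about the same. For acetonitrile, going from the gas phase to a conductor-like polarizable continuum model of acetonitrile at B3LYP-D3(BJ)/def2-SVP, in electronic energy, lowers the barrier, counted from the separated molecules, by 1.6 kcal/mol. In the second acetonitrile model, going from the gas phase to the SMD (solvation model based on density) continuum model of acetonitrile at B3LYP-D3(BJ)/def2-SVP, in electronic energy, lowers the barrier, counted from the separated molecules, by 1.4 kcal/mol.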